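`C[C:6]1=[CH:7][C:9](=O)[C@@:1]1(C)c1ccncc1`

Start with the bonds to be made and broken, and keep your eye on C9-C1 as you read the drawing: `C[C:6]1=[CH:7][C:9](=O)[C@@:1]1(C)c1ccncc1>>C/[C:6]([CH:7]=[C:9]=O)=[C:1](\C)c1ccncc1`. The step drawn here, read from left to right, is an electrocyclic ring opening of a cyclobutenone to a vinylketene.

Which bond has to go? C9-C1 breaks. Which bond is new between atoms that stood apart in the reactant? None is. What changes besides? C9-C7 rises to a double bond, C6-C1 rises to a double bond, and C7-C6 drops to a single bond.

What do you have on the left? A four-membered ring that holds a ketone carbonyl and a carbon-carbon double bond. Now go through its atoms: C9 carries the carbonyl oxygen, C7 carries one hydrogen and C6 carries a methyl group. C1 carries a methyl group and a pyridine ring, joined through the ring carbon opposite the nitrogen, and it is drawn as a stereocentre with a defined configuration.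

What do you have on the right? An open chain, in which C9 carries two double bonds in a row, one of them to oxygen. C1 is no longer a stereocentre. The drawing instead defines the geometry about C6-C1, with the two methyl groups cis to each other.

Reaction energies are differences between the minima at the two ends of the path; electronic energies in the gas phase are used throughout; both levels are run on one set of geometries, from B3LYP-D3(BJ)/def2-SVP. This step's reaction energy is -0.3 kcal/mol at B3LYP-D3(BJ)/def2-SVP and -2.2 kcal/mol at B3LYP-D3(BJ)/def2-TZVP; that is a shift of -1.9 kcal/mol. Over 127 counted steps of this class, the median shift is -1.7 kcal/mol and eight of ten fall between -2.2 kcal/mol and -1.0 kcal/mol; among those counted, this step lies inside that span. Given a further step of the class, take 1.7 kcal/mol off the value at B3LYP-D3(BJ)/def2-SVP, and the result estimates its reaction energy at B3LYP-D3(BJ)/def2-TZVP, give or take 0.7 kcal/mol, that span's farthest reach from its median; the margin tells how well the one level can stand in for the other in this class, not how accurate either is. For this step the rule yields -0.3 kcal/mol less 1.7 kcal/mol, that is -2.0 kcal/mol; the value computed at B3LYP-D3(BJ)/def2-TZVP is -2.2 kcal/mol; the difference, 0.2 kcal/mol, is inside the margin. On the same geometries the more reliable ωB97M-V/def2-TZVP gives this step a reaction energy of +2.4 kcal/mol. In electronic energy the path therefore ends above its start, not below.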